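The first thought on seeing these structures is of one new ring closing from two molecules: `CC[N+:6](=[CH2:5])[O-:9].O=C(C(F)(F)F)[C:1]1=[CH:4]CCC1>>CC[N:6]1[CH2:5][C@@H:4]2CCC[C@:1]2(C(=O)C(F)(F)F)[O:9]1`. The step drawn here, read from left to right, is a 1,3-dipolar cycloaddition of a nitrone to an alkene. The group on the reacting carbon of the ring sits under the dipole's middle atom, and the ring that holds the reacting double bond points away from that atom. In the drawing, partner A is `[CH2:5]=[N+:6]([O-:9])CC`, which bears C5, N6 and O9, and partner B is `O=C([C:1]1=[CH:4]CCC1)C(F)(F)F`, which bears C1 and C4.

Read the drawing atom by atom. In partner A, N6 carries the ethyl group and the positive charge, is double-bonded to C5 and single-bonded to O9, and O9 carries the negative charge. Partner B is a five-membered carbon ring with a double bond C4-C1, and C1 also carries the trifluoroacetyl group. Two bonds form: C5-C4 and O9-C1. C5-N6 drops to a single bond, and C4-C1 drops to a single bond. The new ring holds C5, N6, O9, C1 and C4, and it shares C4-C1 with the old carbon ring.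

The forecaster reasoned that the trifluoroacetyl group should pull on the double bond through conjugation and leave C4 as the electron-poor carbon. It reasoned that the nitrone carbon C5 should therefore run well ahead in bonding to C4. The forecaster expected O9 to lag, since C1 would become a quaternary centre bearing both the acyl group and the ring. It concluded that O9-C1 should stay noticeably longer than C5-C4 at the transition state, and that both distances should stay extended. The forecaster thought the acyl group would lower the empty orbital of the alkene and speed the reaction, while it also thought a trisubstituted alkene locked in a ring would cost some energy. The forecaster judged that the bond from O9 to C1 would add to that cost. The forecaster reasoned that these effects would balance out into a single estimate for the barrier. The forecaster pictured the alkene as only partly pyramidalized and concluded that the transition state should be central.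

From here on the calculation speaks, and unless the sentence names something else, read every energy as electronic energy at ωB97M-V/def2-TZVP on geometries from B3LYP-D3(BJ)/def2-SVP in the gas phase and every barrier as measured from the separated molecules. The climb from the two molecules comes out as a 5.3 kcal/mol barrier in electronic energy above the separated molecules at ωB97M-V/def2-TZVP//B3LYP-D3(BJ)/def2-SVP in the gas phase. The blind forecast of 14.0 kcal/mol for the barrier in electronic energy above the separated molecules at ωB97M-V/def2-TZVP//B3LYP-D3(BJ)/def2-SVP in the gas phase lies 8.7 kcal/mol over the calculated value. Past the saddle point the path ends in the product, with a -33.5 kcal/mol reaction energy in electronic energy between the separate, relaxed molecules of the two sides at ωB97M-V/def2-TZVP//B3LYP-D3(BJ)/def2-SVP in the gas phase. Between the two ends, the path runs in one stage.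

What does the climb ask of each molecule? Each partner has to bend out of its relaxed shape to reach the saddle point. The electronic distortion energy of partner B at B3LYP-D3(BJ)/def2-SVP in the gas phase, 10.3 kcal/mol, is smaller than that of partner A, 12.4 kcal/mol. Once the two bent partners meet, the calculation has an electronic interaction energy of -24.5 kcal/mol between the two distorted partners at the transition state at B3LYP-D3(BJ)/def2-SVP in the gas phase. The frontier orbitals of the two molecules can be paired in two ways, and the gap from the HOMO of partner A to the LUMO of partner B at B3LYP-D3(BJ)/def2-SVP, 3.8 eV, is smaller than the gap from the HOMO of partner B to the LUMO of partner A at B3LYP-D3(BJ)/def2-SVP, 6.7 eV.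

Now for where the atoms stand at the top of the climb. The optimised structure has C5-C4 at 2.02 Å at the transition state. The forecast of 2.15 Å for C5-C4 is 0.13 Å longer than the calculated value and counts as a hit. On the oxygen side of the new ring it has O9-C1 at 2.37 Å. The forecast of 2.40 Å for O9-C1 is 0.03 Å longer than the calculated value and counts as a hit. For scale, the finished ring has C5-C4 at 1.55 Å at the product end of the path and O9-C1 at 1.44 Å.

Lengths say where the atoms are, and bond orders say how much bonding has come. Bond orders are Wiberg bond orders in the IAO basis and charges are IAO charges, at B3LYP-D3(BJ)/def2-SVP. The new ring at the saddle point has C5-C4 with a bond order of 0.48 at the transition state and O9-C1 with a bond order of 0.18. Among the bonds already present in the partners, the same structure has C5-N6 with a bond order of 1.31, C4-C1 with a bond order of 1.38 and N6-O9 with a bond order of 1.30. C5-C4 has covered 48% of the way to its product bond order, and O9-C1 has covered 20% of the way to its product bond order. On average the two forming bonds stand at 34% of their change in bond order. C5-C4 is further along than O9-C1 at the transition state. The blind forecast that the transition state would be central does not hold: this is an early transition state.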